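We start at the reactant end of the path, with the left side of this scheme in front of us: `[CH2:1]=[NH+:3][CH2-:2].COc1cccc(C[C:5]#[CH:8])c1>>COc1cccc(C[C:5]2=[CH:8][CH2:1][NH:3][CH2:2]2)c1`. Let us read the left side atom by atom, taking our time. In `[CH2:1]=[NH+:3][CH2-:2]` we have a chain of three heavy atoms, C1, N3 and C2. C1 is a methylene end joined to N3 by a double bond. N3 carries a hydrogen and the formal positive charge. C2 is another methylene end, joined to N3 by a single bond, and it bears the formal negative charge. The partner `COc1cccc(C[C:5]#[CH:8])c1` holds a triple bond between C5 and C8. C8 is the terminal carbon and carries a hydrogen. C5 carries a methylene link to a benzene ring, and that ring bears a methoxy group in the meta position.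

The step drawn here, read from left to right, is a 1,3-dipolar cycloaddition of an azomethine ylide to an alkyne.

Now the right side of the scheme. Two bonds form, C1-C8 and C2-C5, and they close a ring of five atoms: C1, N3, C2, C5 and C8. C1-N3 drops to a single bond. C8-C5 is drawn triple on the left and double on the right. The formal charges on N3 and C2 are gone from the drawing, and the methylene link with its ring stands the same on both sides. The drawing tells us this much; the rest is for the calculation.

One line goes at the top of the board: the setting, unless another is named: electronic energy, B3LYP-D3(BJ)/def2-SVP, the gas phase, with a barrier measured from the complex of the two partners. A second line goes under it: bond orders are Wiberg bond orders in the IAO basis and charges are IAO charges.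

We put our eye on two pairs of atoms, C1 with C8 and C2 with C5. 1% of the way along the stretch of the path in which the bonds change, the electronic energy at B3LYP-D3(BJ)/def2-SVP in the gas phase lies 5.7 kcal/mol above the complex of the two partners; C1-C8 measures 2.89 Å (bond order 0.06), C2-C5 measures 2.87 Å (0.05).

Where does the transition state lie? 31% of the stretch of the path in which the bonds change lies before the transition state. How high does it stand? The calculation gives an 8.5 kcal/mol barrier in electronic energy above the complex of the two partners at B3LYP-D3(BJ)/def2-SVP in the gas phase, alongside an 8.8 kcal/mol barrier in electronic energy above the complex of the two partners at ωB97M-V/def2-TZVP//B3LYP-D3(BJ)/def2-SVP in the gas phase. Is this transition state early or late? Early or late is judged here by the bond orders: on average the two forming bonds have come 21% of their way at the transition state (early under 40%, late over 60%), which makes it early; the place on the way, in per cent of the stretch, is a second measure. Along the path the bonds change in one stage.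

We go on along the path and look again at C1 with C8 and at C2 with C5. 76% of the way along the stretch of the path in which the bonds change, the electronic energy at B3LYP-D3(BJ)/def2-SVP in the gas phase lies 28.4 kcal/mol below the complex of the two partners; C1-C8 measures 1.96 Å (bond order 0.80), C2-C5 measures 1.87 Å (0.81). At 76% of that stretch the path is not yet at its end: the energy there lies 45.7 kcal/mol above the minimum at the product end of the path. The step as drawn carries a reaction energy of -74.1 kcal/mol in electronic energy between the minima at the two ends of the path at B3LYP-D3(BJ)/def2-SVP in the gas phase.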